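Which bonds have to be made and broken in this step, and how do I read it from the structures: `C/[N:6]=[N+:7](\C)[N-:4]C(=O)C(F)(F)F.CC[C:3]#[C:8]C>>CC[C:3]1=[C:8](C)[N:4](C(=O)C(F)(F)F)[N:7](C)[N:6]1C`?

The step drawn here, read from left to right, is a 1,3-dipolar cycloaddition of an azimine to an alkyne.

Two bonds have to be made: N6-C3 and N4-C8. Neither exists in the reactants, and each joins an end of the azimine to one carbon of the alkyne. As drawn, no bond is lost outright. N6-N7 is a double bond in the azimine and drops to a single bond. C3-C8 is a triple bond in the alkyne and drops to a double bond. N7-N4 is drawn as a single bond on both sides of the arrow.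

Now take each molecule slowly. The azimine, `C/[N:6]=[N+:7](\C)[N-:4]C(=O)C(F)(F)F`, is a chain of three nitrogen atoms. N6, at one end, bears a methyl group. N7, in the middle, bears a second methyl group and the formal positive charge. N4, at the other end, bears the formal negative charge and a trifluoroacetyl group, whose carbonyl carbon carries a trifluoromethyl group.

The alkyne, `C[C:8]#[C:3]CC`, has no hydrogen on either reacting carbon: C3 bears an ethyl group and C8 a methyl group. The two ends of the alkyne are therefore different, and the pairing as drawn is specific: C3, with its ethyl group, joins N6, and C8, with its methyl group, joins N4.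

What is new in the product, `CC[C:3]1=[C:8](C)[N:4](C(=O)C(F)(F)F)[N:7](C)[N:6]1C`, is a five-membered ring of C3, C8, N4, N7 and N6, with no formal charge left on N7 or N4.

Counted from the separated molecules: electronic energies, gas phase, geometries from B3LYP-D3(BJ)/def2-SVP throughout.

Between M06-2X/def2-TZVP and ωB97M-V/def2-TZVP this step's barrier moves by -2.0 kcal/mol: from 15.3 kcal/mol to 13.3 kcal/mol.

The class's own record, 255 steps computed alike: a median move of -0.9 kcal/mol, eight of ten from -1.7 kcal/mol to -0.2 kcal/mol: this step lies under the lower end of that span.

For a next step of this class computed alike: add the class's median to the barrier at M06-2X/def2-TZVP and allow for 0.8 kcal/mol: so near the sum came to the barrier at ωB97M-V/def2-TZVP in eight of ten or more of these steps.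

For this step the sum did not come within the allowance: 14.4 kcal/mol, 1.1 kcal/mol from its barrier at ωB97M-V/def2-TZVP.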